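Start with what you can read off the drawing, `[H]/N=C/[O:8][CH:7]1C[CH2:9]1>>[H]/N=C/[O+:8]=[C-:7]C[CH3:9]`: C7 is a ring carbon that carries H7 and O8, and C9, a methylene end, is its neighbour in that ring. In this step, as in every member of its class, a carbon-hydrogen bond forms, a carbon-carbon bond breaks, a carbon-hydrogen bond breaks and a carbon-oxygen single bond becomes a double bond; the members are steps that start from one molecule, all from two public data sets and recomputed here. In the steps of one class the same bonds change and the same ones share an atom; the members have at most 10 non-hydrogen atoms.

What is the molecule, then? It is a cyclopropane ring with one oxygen substituent. C7, C9 and one further methylene carbon make up the three-membered ring, and O8 links C7 to a carbon that is double-bonded to a nitrogen bearing a hydrogen. Which bonds change? H7 changes its carbon: C7-H7 breaks and C9-H7 forms. In the same step C7-C9 breaks, which opens the ring, and O8-C7 rises to a double bond. What does the saddle point look like? At the saddle point C7, C9 and H7 form a three-membered ring, with O8 outside it. And what is new in the product? It has an open carbon chain: C9 is now a methyl end bearing the former H7, while C7 bears O8 and the middle methylene carbon and no hydrogen. As drawn, O8 carries a formal positive charge and C7 a formal negative charge.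

Both barriers count from the minimum at the reactant end of the path, at B3LYP-D3(BJ)/def2-SVP in the gas phase, with geometries and harmonic frequencies of that level; in this class one molecule passes through the saddle point. The energy that vibrations keep at absolute zero, the zero-point energy, differs between starting point and saddle point: that difference is added to the electronic barrier. This step's barrier is 59.2 kcal/mol in electronic energy and 55.8 kcal/mol with zero-point energy: a correction of -3.4 kcal/mol. Over 199 counted steps of the class: a median correction of -4.3 kcal/mol, -5.3 kcal/mol to -3.2 kcal/mol for four in five; this step's correction lies inside that range. An estimate for a further step of the class: its electronic barrier with 4.3 kcal/mol taken off, give or take 1.1 kcal/mol; at least four counted steps in five bear that out. Here: 59.2 kcal/mol less 4.3 kcal/mol leaves 54.9 kcal/mol, against 55.8 kcal/mol computed: 0.9 kcal/mol apart, inside the margin.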